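`C/[N+:6]([CH2-:3])=[CH:2]/[C:4](C)=O.C[CH:7]=[CH2:1]`

Two bonds have to be made here, C2-C1 and C3-C7, and both are carbon-carbon bonds. C1-C7, the double bond of the alkene, drops to a single bond, and so does C2-N6. As drawn, nothing has to break outright. The reaction on the page is `C/[N+:6]([CH2-:3])=[CH:2]/[C:4](C)=O.C[CH:7]=[CH2:1]>>C[N:6]1[CH2:3][C@@H:7](C)[CH2:1][C@@H:2]1[C:4](C)=O`. As drawn, from left to right, this step is a 1,3-dipolar cycloaddition of an azomethine ylide to an alkene.

Take the two partners in turn. The ylide `[CH2-:3]/[N+:6](C)=[CH:2]\[C:4](C)=O` has N6 in the middle, carrying a methyl group and the positive charge. C3 is a methylene end with the negative charge. C2 holds one hydrogen and the acetyl group, joined through C4. The alkene `[CH2:1]=[CH:7]C` has C1 as its bare methylene end and C7 as the carbon with the methyl group. C3 goes onto C7 and C2 goes onto C1, so both ends of the ylide finish up on the alkene. The product `C[C:4](=O)[C@H:2]1[CH2:1][C@H:7](C)[CH2:3][N:6]1C` is a five-membered ring holding one nitrogen. Three groups stand on that ring: a methyl on nitrogen, a methyl on carbon and the acetyl group. C2 and C7 both become stereocentres. The transition state in the calculation has the endo shape, with methyl as the reference group, and it is s-cis at the carbonyl group on C2.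

Now to the path. Here the level is B3LYP-D3(BJ)/def2-SVP in the gas phase, energies are told in electronic energy and a barrier is measured from the complex of the two partners, save where something else is named. Also, by bond order is meant the Wiberg bond order in the IAO basis. The atoms to watch are C2 with C1 and C3 with C7. Once 25% of the stretch of the path in which the bonds change lies behind, the electronic energy at B3LYP-D3(BJ)/def2-SVP in the gas phase has come to 7.7 kcal/mol above the complex of the two partners; C2-C1 measures 2.61 Å (bond order 0.15), C3-C7 measures 2.38 Å (0.22).

Where does the transition state lie? The transition state lies at 36% of the stretch of the path in which the bonds change. How high does the energy stand there? The climb comes out as a barrier of 9.0 kcal/mol at B3LYP-D3(BJ)/def2-SVP in the gas phase, in electronic energy, above the complex of the two partners. Beside it stands a barrier of 11.5 kcal/mol at ωB97M-V/def2-TZVP//B3LYP-D3(BJ)/def2-SVP in the gas phase, in electronic energy, above the complex of the two partners. How far have the two forming bonds changed at that point? At the transition state the two forming bonds stand, on average, at 30% of their change in bond order; under 40% counts as early and over 60% as late, so it is early; the per cent of the stretch measures something else, the place on the way. The path has a single stage.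

Beyond the transition state, look again at C2 with C1 and C3 with C7. Once 73% of the stretch of the path in which the bonds change lies behind, the electronic energy at B3LYP-D3(BJ)/def2-SVP in the gas phase has come to 11.7 kcal/mol below the complex of the two partners; C2-C1 measures 2.11 Å (bond order 0.67), C3-C7 measures 1.68 Å (0.89). The path goes on beyond the point at 73% of that stretch: the energy there is still 31.6 kcal/mol above the minimum at the product end of the path. The calculation gives a reaction energy of -43.3 kcal/mol at B3LYP-D3(BJ)/def2-SVP in the gas phase, in electronic energy, between the minima at the two ends of the path.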